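`Fc1ccc(-c2cc[n:9][c:7]([N:5]=[N+:1]=[N-:8])c2)cc1`

One bond has to be made in this step, N9-N8, and none has to be broken as the structures are drawn. The new bond joins the ring nitrogen of a pyridine to the terminal nitrogen of an azide group on the same molecule, and C7-N5, the link between that azide group and the ring, gains double-bond character. The atoms N1 and N8 stay bonded to each other throughout.

The starting molecule is `[N-:8]=[N+:1]=[N:5][c:7]1cc(-c2ccc(F)cc2)cc[n:9]1`, a pyridine with two substituents. Its ring nitrogen is N9. The neighbouring ring carbon, C7, carries the azide group, a chain of three nitrogens attached through N5, with N1 in the middle and N8 at the end. As drawn, N1 bears a formal positive charge and N8 a formal negative charge. The other neighbour of N9 is a ring carbon bearing hydrogen. The second substituent is a fluorophenyl group, attached at the ring carbon para to N9 and meta to C7, with its fluorine para to that link.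

The product is `Fc1ccc(-c2cc[n:9]3[n:8][n:1][n:5][c:7]3c2)cc1`. It is bicyclic: a five-membered tetrazole ring of four nitrogens and one carbon is fused to the six-membered ring of the former pyridine, and the two rings share one bond. Read around the new ring, the atoms run N9, N8, N1, N5, C7 and back to N9. N9 and C7 are the fusion atoms, and N9 now has three bonds to neighbouring ring atoms. The product is drawn with no formal charges. The fluorophenyl group stays on the same ring carbon, para to N9, and its fluorine stays in place.

57 reactions that we have computed ourselves make up a card of this reaction's class: each, as drawn, an azide-tetrazole ring closure, each with a path that joins its two ends; all of them start from a 2-azidopyridine with a group at position 4. Energies are electronic energies at ωB97M-V/def2-TZVP//B3LYP-D3(BJ)/def2-SVP in the gas phase; a barrier counts from the minimum at the reactant end of the path. Eight of ten barriers of the card lie between 19.7 kcal/mol and 20.4 kcal/mol; the median is 20.1 kcal/mol. Tried on its own members, each left out in turn, the median of the others misses the calculated barrier by 0.2 kcal/mol on the mean; 100% of these estimates lie within two kcal/mol. Made without this reaction, the estimate is 20.1 kcal/mol. Computed for this reaction itself, the barrier is 20.1 kcal/mol. Among the card's barriers this one lies inside the span that holds eight of ten. The estimate came out exactly right, to the tenth; the card's mean error is 0.2 kcal/mol. At the saddle point, N9-N8: between 1.97 Å and 1.99 Å in eight of ten of the card's reactions, 1.98 Å by the card's estimate, 1.98 Å in the calculation. The saddle point is early, judged by how far the bond changes have come.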